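The bonds that change come first, and this is the step: `Nc1ncc([C:2](CCNC(=O)c2ccc[nH]2)=[O:6])[nH]1.[RuH2:1]<-1<-2(<-[NH:3](CC[P]1(C(C)C)C(C)C)CC[P]2(C(C)C)C(C)C)<-[C-]#[O+]>>Nc1ncc([C@@H:2](CCNC(=O)c2ccc[nH]2)[O-:6])[nH]1.[RuH+:1]<-1<-2(<-[C-]#[O+])<-[P](C(C)C)(CC[NH:3]2CC[P]1(C(C)C)C(C)C)C(C)C`. By the drawing, C2-H1 forms while Ru1-H1 breaks. The drawing shows a hydride transfer from ruthenium to a carbonyl carbon, which gives an ion pair. The two molecules lie together as a single complex at the start. This is a single step of the cycle, from a complex treated as formed. At the start Ru1 carries carbon monoxide and an amine pincer with two diisopropylphosphino arms. Ru1 also carries H1 and a second hydride, and N3, the amine of the pincer, carries H3. Both phosphorus atoms and N3 lend electrons to Ru1. Both geometries and energies were produced by OrbMol v2, which is a neural network potential. The partner is a ketone: C2 bears O6, an aminoimidazole ring and a chain ending in a pyrrole amide.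

The forecaster was given the structures, the type of step, the method and a remark on the start, and no number. The forecaster judged that the strong donors on the metal, above all the other hydride, kept H1 hydridic enough to leave fairly easily, despite the electron-withdrawing pull of carbon monoxide. It reasoned that H3 on N3 would hold O6 by a hydrogen bond as charge built on that oxygen, a hold it deemed essential in the gas phase, with nothing else present to stabilise the separated charges. It saw the ketone as the less favourable partner, as the electron-rich aminoimidazole ring donates into C2, which lowers its electrophilicity and costs resonance when the carbon turns tetrahedral. It allowed the ring and amide hydrogens only modest extra support for O6, and only if the flexible chain folded back. It expected an uphill step to a cation and an alkoxide with an open site on the metal, the cost held in check by strong ion pairing, and it counted on no stabilisation from a bond between O6 and the metal. From this it judged the barrier moderate and only a little above the energy of the end. It also expected a somewhat late saddle point, with H1 well on its way to C2 and stretched away from Ru1.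

Now to the calculation, starting at the far end of the step. The step ends at an ion pair, in which O6 is held by H3 on N3. The drawing leaves it out, but at the end H1 is still held by Ru1 as well. Ru1 keeps its other hydride, its carbon monoxide and its pincer there, and C2 now bears the former H1 and O6 as an alkoxide, with the ring and the chain still in place. OrbMol v2 approximates ωB97M-V/def2-TZVPD; a small network taught at this level on similar steps corrected its electronic energies. The energies of the step come next. Barriers count from the starting form, as gas-phase electronic energy. The calculation yields a climb of 11.6 kcal/mol to the saddle point and a barrier that comes to 2.6 kcal/mol for the way back. The start is one located arrangement of the partners, in one conformer, which need not be the lowest. The end lies 9.0 kcal/mol above the start. The forecast of 12.0 kcal/mol for the barrier came out 0.4 kcal/mol too high. On end minus start the forecaster offered 6.0 kcal/mol, which is 3.0 kcal/mol too low. In one direction, forward or back, the barrier lies near the method's error. The electronic energies hold no zero-point energy, while a hydrogen moves in this step.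

The hydrogen in flight comes next. At the transition state C2-H1 measures 1.58 Å. The guess for C2-H1 at the saddle point, 1.50 Å, was 0.08 Å too short. Ru1-H1 stands at 1.78 Å at the transition state. For Ru1-H1 in the transition state the forecast stood at 1.93 Å, 0.15 Å too long. Around the amine and the oxygen, the picture is this. O6···H3 is 1.89 Å at the saddle point. N3-H3 is 1.03 Å in the transition state. The ketone carbon with its oxygen, and the tie from the amine to the metal, complete it. O6-C2 is 1.26 Å in the transition state. Ru1-N3 is 2.18 Å at the saddle point. At the saddle point the angle Ru1-H1-C2 comes to 140°. The angle N3-H3-O6 is 153° at the saddle. No bond lengths are given for the start and the end, as too few were checked.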